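Notes for later. Groups on the reacting atoms, as drawn in `O=c1o[cH:6][cH:3][cH:4][cH:1]1.CC(C)/[CH:7]=[CH:9]/[N+](=O)[O-]>>CC(C)[C@H:7]1[C@H:1]2C(=O)O[C@H:6]([CH:3]=[CH:4]2)[C@@H:9]1[N+](=O)[O-]`: C6 carries the ring oxygen of the lactone, C1 sits next to the carbonyl carbon, C7 bears the isopropyl group and C9 bears the nitro group. The step drawn here, read from left to right, is a Diels-Alder reaction of a 2-pyrone with an alkene. Two bonds form, C1-C7 and C6-C9. C4-C3 rises to a double bond, while C1-C4 drops to a single bond, C3-C6 drops to a single bond and C7-C9 drops to a single bond.

The forecaster judged the ring a poor diene. It reasoned that cyclic delocalization would be sacrificed on the way to the saddle point. It thought the lactone carbonyl would leave the diene electron-poor, and it thought the nitro group would do the same to the alkene. The forecaster expected no strong donor-acceptor match. It expected some added cost from the isopropyl group. The forecaster concluded that the barrier would be somewhat above that of a well-matched cycloaddition. For the reaction energy, the forecaster reasoned that two pi bonds becoming two sigma bonds would be strongly favorable. It expected the lost delocalization and the bridged bicycle to reduce that gain, and it concluded that the step would be clearly but moderately downhill.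

Now the energies. Unless something else is named, an energy here is an electronic energy at ωB97M-V/def2-TZVP on geometries from B3LYP-D3(BJ)/def2-SVP in the gas phase, and a barrier is counted from the separated molecules. The calculation finds a 16.5 kcal/mol barrier in electronic energy above the separated molecules at ωB97M-V/def2-TZVP//B3LYP-D3(BJ)/def2-SVP in the gas phase. The blind forecast of 23.0 kcal/mol for the barrier in electronic energy above the separated molecules at ωB97M-V/def2-TZVP//B3LYP-D3(BJ)/def2-SVP in the gas phase lies 6.5 kcal/mol over the calculated value.

Next, the kind of energy. Zero-point energy comes in with an 18.1 kcal/mol barrier in electronic energy with zero-point energy above the separated molecules at ωB97M-V/def2-TZVP//B3LYP-D3(BJ)/def2-SVP in the gas phase. Enthalpy gives a 17.3 kcal/mol barrier in enthalpy above the separated molecules at ωB97M-V/def2-TZVP//B3LYP-D3(BJ)/def2-SVP in the gas phase. Free energy brings a 32.6 kcal/mol barrier in free energy (harmonic, 1 atm) above the separated molecules at ωB97M-V/def2-TZVP//B3LYP-D3(BJ)/def2-SVP in the gas phase. The low-mode treatment gives a 32.8 kcal/mol barrier in free energy (low modes after Grimme, 1 atm) above the separated molecules at ωB97M-V/def2-TZVP//B3LYP-D3(BJ)/def2-SVP in the gas phase. The standard state of a free energy for dissolved species is a concentration of a mole per litre, the reference at which each species is counted. On that footing the harmonic treatment has a 30.7 kcal/mol barrier in free energy (harmonic, 1 M) above the separated molecules at ωB97M-V/def2-TZVP//B3LYP-D3(BJ)/def2-SVP in the gas phase. The low-mode version has a 30.9 kcal/mol barrier in free energy (low modes after Grimme, 1 M) above the separated molecules at ωB97M-V/def2-TZVP//B3LYP-D3(BJ)/def2-SVP in the gas phase.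

Then the level of theory. Keeping the structures of the saddle point and of the minima on both sides as B3LYP-D3(BJ)/def2-SVP gave them, the barrier in electronic energy above the separated molecules in the gas phase is 11.6 kcal/mol at B3LYP-D3(BJ)/def2-SVP, 24.7 kcal/mol at B3LYP/6-31G(d), 13.2 kcal/mol at M06-2X/6-311+G(d,p), 17.3 kcal/mol at ωB97X-D/6-311+G(d,p) and 16.5 kcal/mol at ωB97M-V/def2-TZVP. Set against the geometry's own level, going from B3LYP-D3(BJ)/def2-SVP to B3LYP/6-31G(d)//B3LYP-D3(BJ)/def2-SVP, in electronic energy in the gas phase, raises the barrier, counted from the separated molecules, by 13.1 kcal/mol. In the same comparison, going from B3LYP-D3(BJ)/def2-SVP to M06-2X/6-311+G(d,p)//B3LYP-D3(BJ)/def2-SVP, in electronic energy in the gas phase, raises the barrier, counted from the separated molecules, by 1.6 kcal/mol. Likewise, going from B3LYP-D3(BJ)/def2-SVP to ωB97X-D/6-311+G(d,p)//B3LYP-D3(BJ)/def2-SVP, in electronic energy in the gas phase, raises the barrier, counted from the separated molecules, by 5.7 kcal/mol.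

Solvent comes last. Going from the gas phase to a conductor-like polarizable continuum model of acetonitrile at B3LYP-D3(BJ)/def2-SVP, in electronic energy, raises the barrier, counted from the separated molecules, by 2.0 kcal/mol. Going from the gas phase to the SMD (solvation model based on density) continuum model of acetonitrile at B3LYP-D3(BJ)/def2-SVP, in electronic energy, raises the barrier, counted from the separated molecules, by 1.8 kcal/mol. Turning to the other solvent, going from the gas phase to the SMD (solvation model based on density) continuum model of toluene at B3LYP-D3(BJ)/def2-SVP, in electronic energy, raises the barrier, counted from the separated molecules, by 1.8 kcal/mol.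

Now where the step leads. The step has a -22.6 kcal/mol reaction energy in electronic energy between the minima at the two ends of the path at ωB97M-V/def2-TZVP//B3LYP-D3(BJ)/def2-SVP in the gas phase. The step also has a -15.0 kcal/mol reaction energy in electronic energy between the minima at the two ends of the path at B3LYP-D3(BJ)/def2-SVP in the gas phase. The step also shows a -30.4 kcal/mol reaction energy in electronic energy between the separate, relaxed molecules of the two sides at ωB97M-V/def2-TZVP//B3LYP-D3(BJ)/def2-SVP in the gas phase. The blind forecast of -21.0 kcal/mol for the reaction energy in electronic energy between the separate, relaxed molecules of the two sides at ωB97M-V/def2-TZVP//B3LYP-D3(BJ)/def2-SVP in the gas phase lies 9.4 kcal/mol over the calculated value.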